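`CC(C)O[C@H:4](C)[C:2](=O)[N:8]=[N+:5]=[N-:9]`

What has to happen in this step? C4-N8 forms, C4-C2 breaks and N8-N5 breaks, so one bond is made and two are lost. C2-N8 rises to a double bond. Start from the azide `CC(C)O[C@H:4](C)[C:2](=O)[N:8]=[N+:5]=[N-:9]`. C4 is the stereocentre that carries the methyl group and the isopropoxy group. It starts on the carbonyl carbon C2 and ends on the nitrogen N8, and C2 ends as the central carbon of the isocyanate `CC(C)O[C@H](C)N=C=O`. N5 and N9 leave as `N#N`.

Before I accept any barrier for this change, I want to know what it stands on. The saddle point and the minima on both sides were optimised at B3LYP-D3(BJ)/def2-SVP, and every other level here is a single point on those geometries. That leaves three things to find out. How high is the barrier at the level of the geometries? What does each of the other levels give? And how far, and in which direction, does each of those numbers stand from the first?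

What follows is electronic energy at B3LYP-D3(BJ)/def2-SVP in the gas phase wherever nothing else is named, with each barrier counted from the reactant at its lowest located minimum. Between the azide and the products stands a barrier of 33.2 kcal/mol in electronic energy above the reactant at its lowest located minimum at B3LYP-D3(BJ)/def2-SVP in the gas phase.

What takes its place with another basis set? One single point gives a barrier of 28.8 kcal/mol in electronic energy above the reactant at its lowest located minimum at B3LYP-D3(BJ)/6-31G(d)//B3LYP-D3(BJ)/def2-SVP in the gas phase. A second brings a barrier of 28.1 kcal/mol in electronic energy above the reactant at its lowest located minimum at B3LYP-D3(BJ)/def2-TZVP//B3LYP-D3(BJ)/def2-SVP in the gas phase. And what of another functional, taken with two basis sets? Here the calculation arrives at a barrier of 38.3 kcal/mol in electronic energy above the reactant at its lowest located minimum at PBE0-D3(BJ)/def2-SVP//B3LYP-D3(BJ)/def2-SVP in the gas phase, and beside it stands a barrier of 33.1 kcal/mol in electronic energy above the reactant at its lowest located minimum at PBE0-D3(BJ)/def2-TZVP//B3LYP-D3(BJ)/def2-SVP in the gas phase. One level remains to be asked, and it yields a barrier of 27.4 kcal/mol in electronic energy above the reactant at its lowest located minimum at ωB97M-V/def2-TZVP//B3LYP-D3(BJ)/def2-SVP in the gas phase.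

Now the products, which raise the same doubt: what energy separates them from the azide, level by level? The step carries a -49.5 kcal/mol reaction energy in electronic energy between the separate, relaxed molecules of the two sides at B3LYP-D3(BJ)/def2-SVP in the gas phase. Taken in the order of the barriers, the single points start with a -50.4 kcal/mol reaction energy in electronic energy between the separate, relaxed molecules of the two sides at B3LYP-D3(BJ)/6-31G(d)//B3LYP-D3(BJ)/def2-SVP in the gas phase. Then comes a -54.3 kcal/mol reaction energy in electronic energy between the separate, relaxed molecules of the two sides at B3LYP-D3(BJ)/def2-TZVP//B3LYP-D3(BJ)/def2-SVP in the gas phase. The next pair consists of a -45.5 kcal/mol reaction energy in electronic energy between the separate, relaxed molecules of the two sides at PBE0-D3(BJ)/def2-SVP//B3LYP-D3(BJ)/def2-SVP in the gas phase and a -49.2 kcal/mol reaction energy in electronic energy between the separate, relaxed molecules of the two sides at PBE0-D3(BJ)/def2-TZVP//B3LYP-D3(BJ)/def2-SVP in the gas phase. The final entry is a -58.8 kcal/mol reaction energy in electronic energy between the separate, relaxed molecules of the two sides at ωB97M-V/def2-TZVP//B3LYP-D3(BJ)/def2-SVP in the gas phase.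

Only the third question is still open, and I take the levels in the order used for the barriers. For the first basis set, in electronic energy in the gas phase, the change from B3LYP-D3(BJ)/def2-SVP to B3LYP-D3(BJ)/6-31G(d)//B3LYP-D3(BJ)/def2-SVP lowers the barrier, counted from the reactant at its lowest located minimum, by 4.4 kcal/mol. For the second, in electronic energy in the gas phase, the change from B3LYP-D3(BJ)/def2-SVP to B3LYP-D3(BJ)/def2-TZVP//B3LYP-D3(BJ)/def2-SVP lowers the barrier, counted from the reactant at its lowest located minimum, by 5.1 kcal/mol. Turning to the other functional, in electronic energy in the gas phase, the change from B3LYP-D3(BJ)/def2-SVP to PBE0-D3(BJ)/def2-SVP//B3LYP-D3(BJ)/def2-SVP raises the barrier, counted from the reactant at its lowest located minimum, by 5.1 kcal/mol. With its second basis set, in electronic energy in the gas phase, the change from B3LYP-D3(BJ)/def2-SVP to PBE0-D3(BJ)/def2-TZVP//B3LYP-D3(BJ)/def2-SVP moves the barrier, counted from the reactant at its lowest located minimum, by 0.1 kcal/mol, which counts as about the same. That leaves one level to check, and here in electronic energy in the gas phase, the change from B3LYP-D3(BJ)/def2-SVP to ωB97M-V/def2-TZVP//B3LYP-D3(BJ)/def2-SVP lowers the barrier, counted from the reactant at its lowest located minimum, by 5.8 kcal/mol.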